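Which groups sit on the reacting atoms? One reactant is drawn as `c1ccc([N-:6][N+:3]#[CH:4])cc1`. Its chain of three atoms runs from C4 through N3 to N6. The phenyl ring stands on N6, which carries the formal negative charge. N3 carries the formal positive charge and is joined to C4 by a triple bond, and C4 holds one hydrogen. The other reactant is `CCC[CH:1]=[CH2:9]`, a terminal alkene. Its carbon C1 bears the propyl chain and one hydrogen, and its carbon C9 is a methylene end.

Which bonds can form? Each end of the three-atom chain must find one alkene carbon, and there are two ways to pair them. The path named substituted carbon at nitrogen is drawn as `c1ccc([N-:6][N+:3]#[CH:4])cc1.CCC[CH:1]=[CH2:9]>>CCC[C@H:1]1[N:6](c2ccccc2)[N:3]=[CH:4][CH2:9]1`. Here C4-C9 forms and N6-C1 forms, and the propyl-bearing carbon ends up bonded to the nitrogen that bears the phenyl ring. The path named substituted carbon at carbon is drawn as `c1ccc([N-:6][N+:3]#[CH:4])cc1.CCC[CH:1]=[CH2:9]>>CCC[C@@H:1]1[CH:4]=[N:3][N:6](c2ccccc2)[CH2:9]1`. Here C4-C1 forms and N6-C9 forms, and the propyl-bearing carbon ends up bonded to C4. On both paths the bond between C1 and C9 drops to a single bond. Either product holds a five-membered ring, with C4 and N3 joined by a double bond.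

Which pairing should come with the lower barrier? The forecaster reasoned that the reaction would run mainly through the occupied frontier orbital of the reactant with the three-atom chain. The forecaster reasoned that this orbital would have its largest lobe on C4. The forecaster expected that the propyl group would polarise the alkene and place the larger lobe of its empty orbital on C9, a premise that is probably mistaken, since an alkyl group usually gives the methylene end the larger lobe of the occupied orbital instead. On that premise, the forecaster judged that C4 with C9 and N6 with C1 would be the best orbital match. The forecaster argued that the rival pairing would be a worse match at both ends. The forecaster expected that the substituted carbon at nitrogen path would have the lower barrier. It also guessed a size for the gap between the two barriers.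

What follows is electronic energy at ωB97M-V/def2-TZVP on geometries from B3LYP-D3(BJ)/def2-SVP in the gas phase, with each barrier counted from the separated molecules, wherever nothing else is named. Turning to the two barriers as computed, the blind forecast that the substituted carbon at nitrogen path would have the lower barrier holds: the barrier in electronic energy above the separated molecules at ωB97M-V/def2-TZVP//B3LYP-D3(BJ)/def2-SVP in the gas phase on the substituted carbon at carbon path, 7.7 kcal/mol, is higher than that on the substituted carbon at nitrogen path, 5.7 kcal/mol. The blind forecast of 2.5 kcal/mol for the gap by which the substituted carbon at nitrogen path would lie below the other, both barriers taken in electronic energy above the separated molecules at ωB97M-V/def2-TZVP//B3LYP-D3(BJ)/def2-SVP in the gas phase, came out 0.5 kcal/mol too large, which counts as a hit.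

That leaves the fork itself. The substituted carbon at nitrogen path is favoured over the substituted carbon at carbon path, of the paths computed. In the calculation, the barrier in electronic energy above the separated molecules at ωB97M-V/def2-TZVP//B3LYP-D3(BJ)/def2-SVP in the gas phase of the substituted carbon at nitrogen path lies 2.0 kcal/mol below that of the substituted carbon at carbon path.

What do the two saddle points look like? The charges are IAO charges and the bond orders are of Wiberg's kind, in the IAO basis, at B3LYP-D3(BJ)/def2-SVP. In both, the reacting atoms form a ring of five atoms. One optimised structure has lengths of 2.30 Å for C4-C9 and 2.56 Å for N6-C1 at the transition state of the substituted carbon at nitrogen path. The other has lengths of 2.31 Å for C4-C1 and 2.47 Å for N6-C9 at the transition state of the substituted carbon at carbon path. As for the position along the reaction coordinate, the transition state is early in both paths.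

How is charge spread over the reacting atoms? At the two ends of the three-atom chain, the two paths are about the same in the charge on C4 and the charge on N6, all at the transition state. The alkene carbons come next. The calculation finds a charge of -0.30 e on C9 at the transition state of the substituted carbon at nitrogen path and a charge of -0.11 e on C1. The same two atoms in the rival structure show a charge of -0.13 e on C1 at the transition state of the substituted carbon at carbon path and a charge of -0.28 e on C9.

What of the two products, the five-membered rings drawn above? The reaction energy in electronic energy between the separate, relaxed molecules of the two sides at ωB97M-V/def2-TZVP//B3LYP-D3(BJ)/def2-SVP in the gas phase on the substituted carbon at carbon path, -68.6 kcal/mol, and that on the substituted carbon at nitrogen path, -69.5 kcal/mol, are about the same.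

One more pair of barriers remains, from the method that supplied the geometries. The barrier in electronic energy above the separated molecules at B3LYP-D3(BJ)/def2-SVP in the gas phase on the substituted carbon at nitrogen path, 1.9 kcal/mol, is lower than that on the substituted carbon at carbon path, 4.3 kcal/mol.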